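Look at the ring alkene of `CC(=O)[C:4]1=[CH:3]C(=O)C=CC1=O` that carries the substituent. C4 bears the acetyl group and is also bonded to a ring carbonyl carbon. C3 bears one hydrogen and is bonded to the other ring carbonyl carbon. This is a benzoquinone: a ring of six carbons with its two carbonyl groups opposite each other. A second ring alkene, with one hydrogen on each of its carbons, joins those carbonyls on the other side of the ring.

The partner is acetonitrile oxide, `C[C:9]#[N+:1][O-:7]`, a chain of three heavy atoms in the order C9, N1, O7. C9 bears a methyl group, the bond from C9 to N1 is drawn as a triple bond, N1 has a formal positive charge, and O7 has a formal negative charge.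

Two bonds form, one at each end of that chain. C9-C4 forms at the acetyl-bearing carbon, and O7-C3 forms at the carbon with the hydrogen. C4-C3 drops to a single bond, while C9-N1 goes from a triple bond as drawn to a double bond. No bond breaks.

The product is `CC(=O)[C@:4]12C(=O)C=CC(=O)[C@H:3]1[O:7][N:1]=[C:9]2C`, and the formal charges are gone. The old six-membered ring now shares the carbons C4 and C3 with a new isoxazoline ring of five atoms: C4, C3, O7, N1 and C9. The acetyl group stays on C4, whose four neighbours are now all carbons, and C4 has no hydrogen. C3 keeps its hydrogen and now also bears O7. The methyl group stays on C9, next to N1. Both ring carbonyl groups and the second ring alkene remain as they were drawn.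

For this reaction's class there is a card, counted over 54 reactions that we computed ourselves; as drawn, each is a 1,3-dipolar cycloaddition of a nitrile oxide to an alkene, and each has a path that joins its two ends; all of them pair a nitrile oxide with a doubly activated cyclic alkene. The level is ωB97M-V/def2-TZVP//B3LYP-D3(BJ)/def2-SVP in the gas phase, the energies are electronic, and a barrier counts from the separated molecules. The card's median barrier is 7.4 kcal/mol, and eight of ten of its barriers lie between 5.1 kcal/mol and 12.6 kcal/mol. With each member left out in turn, the median of the others misses its barrier by 2.3 kcal/mol on the mean and comes within two kcal/mol for 56% of them. Made without this reaction, the estimate is 7.5 kcal/mol. Its calculated barrier is 5.6 kcal/mol. That lies inside the span of the card's middle eight tenths. The estimate is 1.9 kcal/mol too high; this miss is about as large as the card's mean error, 2.3 kcal/mol. At the saddle point, C9-C4: between 2.11 Å and 2.24 Å in eight of ten of the card's reactions, 2.16 Å by the card's estimate, 2.21 Å in the calculation; O7-C3: between 2.20 Å and 2.38 Å in eight of ten of the card's reactions, 2.29 Å by the card's estimate, 2.08 Å in the calculation. The saddle point is early, judged by how far the bond changes have come.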